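A: How high is the barrier of this step?

B: Start from the drawing, then we will come to the energy. `[Cu:2]<-1(<-[CH2:6]=[CH:1]1C/N=C1\SC(C[NH:3]1)=C)(<-[C:7]1N(C(=C(C)N1C)C)C)[B:5]1[O:4]C(C)(C(C)(O1)C)C>>[Cu:2]([C@H:1](C/N=C1/[NH:3]CC(=C)S1)[CH2:6][B:5]1OC(C)(C)C([O:4]1)(C)C)<-[C:7]1N(C(C)=C(C)N1C)C`

A: What is going on there?

B: What happens here is the shift of a boryl group from copper to the end carbon of a bound alkene.

A: What sits on the metal?

B: Cu2 carries a pinacol boryl group through B5 and holds the alkene C1-C6 side-on. In the starting complex Cu2 carries a tetramethyl imidazolylidene carbene. At the end of the chain on C1 sits a methylidene thiazolidine ring, attached through its imine nitrogen. H3 is on the ring nitrogen, and O4 is a ring oxygen of the boryl group.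

A: Where do your figures come from?

B: Both geometries and energies were computed with OrbMol v2 (a neural network potential); OrbMol v2 approximates ωB97M-V/def2-TZVPD, and a small network taught at that level on similar steps corrected both geometries and energies.

A: Which atoms move?

B: By the drawing, C6-B5 forms, and Cu2-B5 and Cu2-C6 break. In the end drawing Cu2 stays on C1 and keeps its carbene.

A: Does the drawing also cover boron going to C1?

B: The direction of addition was set by the drawing and not chosen by the calculation, and the direction with Cu2 on C6 is not told here.

A: Was the methylidene on the ring tried as well?

B: No other reactive group of the molecule was examined.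

A: Which spin state applies?

B: The complex was taken as a singlet throughout.

A: Now the shape. What happens to the contacts on copper?

B: Cu2-B5 is 2.05 Å at the outset and 2.13 Å at the top. Cu2-C6 passes from 2.06 Å through 2.02 Å at the top to 2.94 Å.

A: And the new bond?

B: No length is given for C6-B5 at the saddle point, where the method is less sure. At the finish C6-B5 stands at 1.56 Å.

A: What about the alkene carbons?

B: At the top C1-C6 stands at 1.49 Å; it is 1.38 Å at the outset and 1.54 Å at the finish. Cu2-C1 comes to 2.02 Å at the top, against 2.11 Å at the outset and 1.96 Å at the finish.

A: And the carbene?

B: Cu2-C7 comes to 1.91 Å at the top, against 1.99 Å at the outset and 1.94 Å at the finish.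

A: Do H3 and O4 stay in touch along the way?

B: H3···O4 is 2.3 Å at the outset, 2.3 Å at the top and 3.1 Å at the finish.

A: Back to my first question, then. How high is it?

B: The measure is gas-phase electronic energy, from the starting minimum. This step carries a barrier that comes to 12.5 kcal/mol. A single starting conformer stands behind the barrier.

A: And where does it end up?

B: The end lies 25.2 kcal/mol below the start. That leaves a barrier that comes to 37.7 kcal/mol for the way back.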